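The forecaster saw only the drawn structures, the list of bonds that change, the level and the medium; it saw no geometry, no energy and no bond order of the saddle point. The reactants are the methyl-substituted cyclopropene `CC1[CH:5]=[CH:8]1` and the methoxy-bearing imine `[H]/N=[CH:7]/[O:1]C`, and the single product is `[H]/N=[CH:7]/[CH:8]1C(C)[CH:5]1[O:1]C`. Read off the drawings, C7-C8 forms, C5-O1 forms and C7-O1 breaks. The ring double bond C5-C8 drops to a single bond, while the three-membered ring is present on both sides. The four reacting atoms C7, C8, C5 and O1 make up a four-membered ring at the transition state.

The forecaster reasoned that an insertion of a double bond into a single bond through four centres would normally be costly. It expected two features to soften the cost. The forecaster thought that the lone pair on the nitrogen next to C7 would push into the breaking carbon-oxygen bond, so that C7 would behave as an electrophilic carbon. The forecaster argued that giving up the double bond of the small ring would make the product strongly favoured, and that this should bring the saddle point down. For the geometry, the forecaster expected the new carbon-carbon bond to be the tighter of the two new contacts, and it reasoned that the oxygen could reach C5 only once loosened from C7. The forecaster judged that the saddle point should be neither early nor late.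

Now the calculation. The geometry of the four-membered ring at the saddle point has lengths of 1.80 Å for C7-C8 and 1.89 Å for C5-O1 and 1.54 Å for C7-O1 at the transition state. How much bonding these distances carry needs a definition: charges are IAO charges and bond orders are Wiberg bond orders in the IAO basis, at B3LYP-D3(BJ)/def2-SVP on the data set's geometries. The two new bonds show a C7-C8 bond order of 0.59 at the transition state and a C5-O1 bond order of 0.40. The bond to be given up keeps a C7-O1 bond order of 0.74, and the former double bond shows a C5-C8 bond order of 1.22. Expressed as shares of each bond's change, C7-C8 has made 57% of its change in bond order, and C5-O1 has made 40% of its change in bond order. For the third bond, C7-O1 has made 32% of its change in bond order. Averaged, the three forming and breaking bonds have made 43% of their change in bond order on average, and the calculation gives a synchronicity of 0.83 at the transition state.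

For the energies a convention is needed: barriers are counted from the separate reactants, each as the data set optimised it on its own; unless something else is named they are given in electronic energy, in the gas phase, at B3LYP-D3/TZVP. The energies are the RGD1 data set's own, at B3LYP-D3/TZVP; the set assigned the saddle point to this reaction with a trained classifier and reports no path followed from it at a DFT level; bond orders and charges are ours, at B3LYP-D3(BJ)/def2-SVP on the data set's geometries. The calculation gives a 51.7 kcal/mol barrier in electronic energy at B3LYP-D3/TZVP in the gas phase (above the separate reactants, each as the data set optimised it on its own). The balance between the two sides is a reaction energy of -40.4 kcal/mol in electronic energy at B3LYP-D3/TZVP in the gas phase (between the molecules of the two sides, each as the data set optimised it on its own). For the back reaction the calculation gives a reverse barrier of 92.2 kcal/mol in electronic energy at B3LYP-D3/TZVP in the gas phase (above the product as the data set optimised it on its own).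

The verdicts can now be taken item by item. On the height of the saddle point, the blind forecast of 32.0 kcal/mol for the barrier in electronic energy at B3LYP-D3/TZVP in the gas phase (above the separate reactants, each as the data set optimised it on its own) came out 19.7 kcal/mol too low. On the new carbon-carbon distance, the blind forecast of 2.05 Å for C7-C8 at the transition state came out 0.25 Å too long. On the new carbon-oxygen distance, the forecast of 2.15 Å for C5-O1 came out 0.26 Å too long. On the position of the saddle point, the blind forecast that the transition state would be central holds: the saddle point is central.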